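At the reactant end of the path stand the nitrone `C=[N+]([O-])C1CC1` and the imine `C=NC`; the whole step, with labels on the reacting atoms, is drawn as `C1CC1[N+:3](=[CH2:2])[O-:8].C[N:7]=[CH2:6]>>C[N:7]1[CH2:2][N:3](C2CC2)[O:8][CH2:6]1`.

In the nitrone, the methylene carbon C2 is joined by a double bond to N3. N3 bears a formal positive charge and carries two further groups: O8, with a formal negative charge, and a ring of three carbons. In the imine, N7 carries a methyl group and is joined by a double bond to the methylene carbon C6.

The step drawn here, read from left to right, is a 1,3-dipolar cycloaddition of a nitrone to an imine.

Two bonds form: C2-N7 and O8-C6. C2-N3 drops to a single bond, and N7-C6 drops to a single bond. N3-O8 is drawn as a single bond on both sides. The product `C[N:7]1[CH2:6][O:8][N:3](C2CC2)[CH2:2]1` holds a ring of five atoms: two carbons, two nitrogens and one oxygen. The ring of three carbons stays on N3, and the methyl group stays on N7. Three things are left open by the drawing: where the transition state stands on the path, how high it stands, and how far the bond changes have come there.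

From here on the path is followed by calculation. The level is B3LYP-D3(BJ)/def2-SVP in the gas phase and the energies are given in electronic energy, unless something else is named; a barrier is counted from the complex of the two partners. Bond orders are Wiberg bond orders in the IAO basis and charges are IAO charges.

Where on the path does the transition state lie? The transition state lies at 44% of the stretch of the path in which the bonds change. The atoms to look at there are C2, N7, O8 and C6. 44% into the stretch of the path in which the bonds change, the electronic energy at B3LYP-D3(BJ)/def2-SVP in the gas phase stands at 12.8 kcal/mol above the complex of the two partners; C2-N7 is 1.91 Å long (bond order 0.46), O8-C6 is 2.21 Å long (0.31).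

How high is the climb to that point? The climb comes out as a barrier of 12.8 kcal/mol in electronic energy above the complex of the two partners at B3LYP-D3(BJ)/def2-SVP in the gas phase. Beside it stands a barrier of 15.6 kcal/mol in electronic energy above the complex of the two partners at ωB97M-V/def2-TZVP//B3LYP-D3(BJ)/def2-SVP in the gas phase.

How far have the bond changes come at the transition state? Judged by how far the bond changes have come at the transition state, 39% on average (under 40% early, over 60% late), the transition state is early; the per cent of the stretch says where it lies on the way, which is another measure. The path runs in one stage.

The next stop on the path again concerns C2-N7 and O8-C6. 98% into the stretch of the path in which the bonds change, the electronic energy at B3LYP-D3(BJ)/def2-SVP in the gas phase stands at 9.4 kcal/mol below the complex of the two partners; C2-N7 is 1.47 Å long (bond order 0.97), O8-C6 is 1.59 Å long (0.82). The point at 98% of that stretch is not the path's end: its energy stands 3.8 kcal/mol above the minimum at the product end of the path. The calculation gives a reaction energy of -13.2 kcal/mol in electronic energy between the minima at the two ends of the path at B3LYP-D3(BJ)/def2-SVP in the gas phase.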